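`C1CC[CH:9]=[N+:1]([O-:6])C1.C[C:7]#[C:2]CC#N`

Start with the ring of five reacting atoms, C9, N1, O6, C7 and C2, in the reaction `C1CC[CH:9]=[N+:1]([O-:6])C1.C[C:7]#[C:2]CC#N>>C[C:7]1=[C:2](CC#N)[C@H:9]2CCCC[N:1]2[O:6]1`. The step drawn here, read from left to right, is a 1,3-dipolar cycloaddition of a nitrone to an alkyne.

Reading the partners off the drawing. The nitrone `[O-:6][N+:1]1=[CH:9]CCCC1` is a six-membered ring with one nitrogen, N1. C9 is the ring carbon double-bonded to N1 and it carries one hydrogen. O6 sits on N1, with a negative formal charge on O6 and a positive one on N1. The alkyne `C[C:7]#[C:2]CC#N` has its triple bond between C7 and C2. C7 bears a methyl group, and C2 bears a methylene group that carries the cyano group.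

Now the right-hand side, `C[C:7]1=[C:2](CC#N)[C@H:9]2CCCC[N:1]2[O:6]1`. The old six-membered ring is still there, and a second ring of five atoms is fused on to it. Two bonds form: C9-C2 and O6-C7. The methyl-bearing carbon C7 ends up on oxygen, and the carbon C2 with the cyano-bearing methylene ends up on C9. C9-N1 drops to a single bond. C2-C7 is a triple bond on the left and a double bond on the right. O6 stays attached to N1 in the drawing, and both formal charges are gone. The cyano group stands outside the new ring.

Conventions, for when I come back to this: unless something else is named, an energy here is an electronic energy at B3LYP-D3(BJ)/def2-SVP in the gas phase and a barrier is counted from the complex of the two partners. Also, by bond order is meant the Wiberg bond order in the IAO basis, by charge the IAO charge.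

Take the pairs C9, C2 and O6, C7. What distance separates them at the opening point of the path? 2% of the way along the stretch of the path in which the bonds change, the electronic energy at B3LYP-D3(BJ)/def2-SVP in the gas phase lies 7.2 kcal/mol above the complex of the two partners; C9-C2 measures 2.71 Å (bond order 0.05), O6-C7 measures 2.47 Å (0.07).

Where does the transition state lie? 43% of the stretch of the path in which the bonds change lies before the transition state. And how does it class by the bonds, early or late? Judged by how far the bond changes have come at the transition state, 33% on average (under 40% early, over 60% late), the transition state is early; the per cent of the stretch says where it lies on the way, which is another measure. For the record, the path has a single stage.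

How high is the barrier? The calculation finds a 16.8 kcal/mol barrier in electronic energy above the complex of the two partners at B3LYP-D3(BJ)/def2-SVP in the gas phase. Beside it stands a 19.3 kcal/mol barrier in electronic energy above the complex of the two partners at ωB97M-V/def2-TZVP//B3LYP-D3(BJ)/def2-SVP in the gas phase.

What do C9-C2 and O6-C7 measure on the far side of the transition state? 96% of the way along the stretch of the path in which the bonds change, the electronic energy at B3LYP-D3(BJ)/def2-SVP in the gas phase lies 22.5 kcal/mol below the complex of the two partners; C9-C2 measures 1.62 Å (bond order 0.93), O6-C7 measures 1.43 Å (0.99).

From the point at 96% of that stretch the energy has 17.2 kcal/mol yet to fall to the minimum at the product end of the path. The step as a whole has a reaction energy of -39.7 kcal/mol in electronic energy between the minima at the two ends of the path at B3LYP-D3(BJ)/def2-SVP in the gas phase.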